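Notes to self on the formamide plus vinylhydrazine exchange. What the forecaster could see: the two drawn reactants, the drawn product, which bonds change, and the method to be used. What it could not see: any energy, any length, any bond order from the calculation.

The reaction as drawn is `N[CH:4]=[O:2].C=[CH:1][NH:5]N>>C=[CH:1][O:2][C@H:4](N)[NH:5]N`. For naming, partner A is `N[CH:4]=[O:2]`, which bears O2 and C4, and partner B is `C=[CH:1][NH:5]N`, which bears C1 and N5. Reading the structures: N5-C4 forms, C1-O2 forms, N5-C1 breaks, and C4-O2 drops to a single bond. The vinyl double bond stays where it is. C4 ends up with four single bonds, to a hydrogen, the amino group, N5 and O2. The reacting atoms C1, O2, C4 and N5 close a ring of four atoms at the transition state.

Now the forecast, retold briefly. The forecaster pictured a four-centre swap in which a sigma bond is exchanged across a pi bond. It reasoned that the orbital overlap in such an array should be poor. The forecaster thought that the bond from N5 to a vinyl carbon would be a strong one to break. It reasoned that the amide oxygen should be a weak nucleophile, since its electron density was mistakenly thought to be shared with the amino group, which in fact donates density to the oxygen and makes it more nucleophilic. In the forecaster's view the same amino group would make C4 a poor acceptor for N5. The forecaster judged that the hydrazine nitrogen could donate reasonably toward C4, but it reasoned that this would not rescue the path. The barrier was therefore expected to be very high. For the geometry, the forecaster assumed that bond making and bond breaking would be balanced. On that reasoning the forming bond to oxygen and the breaking bond to nitrogen should both be strongly stretched at the saddle point, and the forecaster guessed the same length for each. The saddle point was expected to lie neither toward the reactants nor toward the product.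

On to the computed numbers, starting with geometry. The new link from oxygen to the vinyl carbon comes out as a C1-O2 distance of 1.71 Å at the transition state, on its way to a C1-O2 distance of 1.36 Å at the product end of the path. The blind forecast of 1.95 Å for C1-O2 at the transition state is 0.24 Å longer than the calculated value. The bond being given up starts from an N5-C1 distance of 1.37 Å at the reactant end of the path and the optimised saddle point has an N5-C1 distance of 1.66 Å at the transition state. For this bond, the forecast of 1.95 Å for N5-C1 is 0.29 Å longer than the calculated value. The third bond of the exchange shows an N5-C4 distance of 1.55 Å.

Next, the height of the climb. A convention to fix beforehand: energies are given in electronic energy at B3LYP-D3(BJ)/def2-SVP in the gas phase, unless something else is named, and a barrier is counted from the separated molecules. Splitting the climb into its parts, the 38.2 kcal/mol of electronic energy to distort partner A, the 39.1 kcal/mol of electronic energy to distort partner B and the electronic interaction energy of -20.2 kcal/mol between them add up to the barrier of 57.1 kcal/mol in electronic energy above the separated molecules at B3LYP-D3(BJ)/def2-SVP in the gas phase. On the height, the blind forecast of 52.0 kcal/mol for the barrier in electronic energy above the separated molecules at B3LYP-D3(BJ)/def2-SVP in the gas phase lies 5.1 kcal/mol under the calculated value.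

Then the question of where the saddle point lies along the exchange. A note on definitions: the bond orders are of Wiberg's kind, in the IAO basis and the charges are IAO charges. Bond by bond, N5-C4 has covered 81% of the way to its product bond order at the transition state, and C1-O2 has covered 53% of the way to its product bond order. For the breaking bond, N5-C1 has covered 42% of the way to its product bond order. As for the sequence, along the path N5-C4 changes before C1-O2, and along the path N5-C1 lags behind N5-C4. In the calculation, the three forming and breaking bonds have made 58% of their change in bond order on average at the transition state. Regarding position, the blind forecast that the transition state would be central holds: the transition state is central.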